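Start with what you can read off the drawing. Here is the first molecule, `CS(=O)(=O)[C:8]([CH:9]=[CH2:4])=[CH2:7]`. The sulfonyl group sits on C8, and C8 has two neighbours in the chain: the methylene end C7, joined to it by a double bond, and C9, which is double-bonded to the second methylene end, C4. Here is the second molecule, `c1coc(C[CH:3]=[O:6])c1`. Its aldehyde group holds C3 and O6, and C3 bears a methylene that links it to a furan ring.

What has to happen? C3 and O6 bridge the two ends of the diene, C4 and C7, and the reacting atoms form a ring of six. Which end takes which atom? That is the fork. In the para paths C4-C3 forms and C7-O6 forms, as drawn here: `CS(=O)(=O)[C:8]([CH:9]=[CH2:4])=[CH2:7].c1coc(C[CH:3]=[O:6])c1>>CS(=O)(=O)[C:8]1=[CH:9][CH2:4][C@H:3](Cc2ccco2)[O:6][CH2:7]1`. In the meta paths C7-C3 forms and C4-O6 forms, and you arrive at `CS(=O)(=O)C1=CCO[C@H](Cc2ccco2)C1`. Each pair then splits into an endo and an exo path, with the same new bonds under both names.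

Which order of barriers should you look for? The forecaster reasoned that the sulfonyl group would leave C7 with the most positive character. It reasoned that the nucleophilic carbonyl oxygen should bond to C7 and that C3 should bond to C4. The forecaster argued that a meta path would pair the electrophilic C3 with the depleted C7, and that this mismatch should place both meta barriers above both para barriers. The forecaster expected the endo form to lie slightly below the exo form in each pair, with the furan ring gaining attractive contact over the diene.

Unless the sentence names something else, read every energy as electronic energy at ωB97M-V/def2-TZVP on geometries from B3LYP-D3(BJ)/def2-SVP in the gas phase and every barrier as measured from the separated molecules. The blind forecast that the barriers would rise in the order the endo para path, the exo para path, the endo meta path and the exo meta path holds: in rising order of the barrier in electronic energy above the separated molecules at ωB97M-V/def2-TZVP//B3LYP-D3(BJ)/def2-SVP in the gas phase: the endo para path, 18.0 kcal/mol; the exo para path, 20.3 kcal/mol; the endo meta path, 21.8 kcal/mol; the exo meta path, 24.2 kcal/mol.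

How far have the new bonds come at each saddle point? By bond order is meant the Wiberg bond order in the IAO basis, by charge the IAO charge, at B3LYP-D3(BJ)/def2-SVP. Start with the endo para path: C4-C3 stands at 42% of its change in bond order at the transition state of the endo para path, and C7-O6 stands at 44% of its change in bond order. C7-O6 and C4-C3 are about equally far along at the transition state of the endo para path. Now cross over to the meta pair: C7-C3 stands at 44% of its change in bond order at the transition state of the exo meta path, and C4-O6 stands at 39% of its change in bond order. In the endo form of that pair, C7-C3 stands at 44% of its change in bond order at the transition state of the endo meta path, and C4-O6 stands at 42% of its change in bond order. Back in the para pair, C4-C3 stands at 44% of its change in bond order at the transition state of the exo para path, and C7-O6 stands at 41% of its change in bond order. C4-C3 and C7-O6 are about equally far along at the transition state of the exo para path. Over the whole set, the transition state is central in all four paths.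

Now set the para pair side by side. The endo para path is favoured over the exo para path, of the paths computed. In the calculation, the barrier in electronic energy above the separated molecules at ωB97M-V/def2-TZVP//B3LYP-D3(BJ)/def2-SVP in the gas phase of the exo para path lies 2.3 kcal/mol above that of the endo para path. Keep the endo name and change the regiochemistry, and you meet this gap: the barrier in electronic energy above the separated molecules at ωB97M-V/def2-TZVP//B3LYP-D3(BJ)/def2-SVP in the gas phase of the endo para path lies 3.8 kcal/mol below that of the endo meta path.

What do the charges look like? The calculation places -0.30 e on C4 at the transition state of the endo para path and -0.12 e on C7. The carbonyl atoms carry 0.19 e on C3 and -0.41 e on O6. Its meta counterpart has -0.30 e on C7 at the transition state of the endo meta path and -0.12 e on C4. At the carbonyl atoms you find 0.18 e on C3 and -0.41 e on O6.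

And what of the energy of the whole reaction? In rising order of the reaction energy in electronic energy between the separate, relaxed molecules of the two sides at ωB97M-V/def2-TZVP//B3LYP-D3(BJ)/def2-SVP in the gas phase: the endo meta path, -32.8 kcal/mol, and the exo para path, -32.4 kcal/mol, and the exo meta path, -32.3 kcal/mol, about the same; the endo para path, -30.7 kcal/mol.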